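I start with what is drawn. One partner is `C=CC[N+:2](=[CH2:6])[O-:9]`. N2 carries an allyl group, an oxide oxygen O9 and a methylene end C6. N2 bears the formal positive charge, O9 the negative one. The other partner is `COC(=O)[CH:1]=[CH2:4]`. C1 carries the methyl ester group. C4 is a bare methylene end.

Now the product, `C=CC[N:2]1[CH2:6][CH2:4][C@@H:1](C(=O)OC)[O:9]1`. C6-C4 forms. O9-C1 forms. C6-N2 drops to a single bond. C4-C1 drops to a single bond. The ring as drawn has five members, and the ester group ends up on the carbon next to the ring oxygen. The allyl double bond stays as it is.

One saddle point, then. How high is it? And what does that question mean, in which kind of energy and counted from where?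

I fix a convention before any number: barriers are counted from the separated molecules; unless something else is named they are given in electronic energy, in the gas phase, at ωB97M-V/def2-TZVP//B3LYP-D3(BJ)/def2-SVP. On those terms the calculation finds a barrier in electronic energy above the separated molecules at ωB97M-V/def2-TZVP//B3LYP-D3(BJ)/def2-SVP in the gas phase that comes to 6.9 kcal/mol.

Next I walk through the kinds of energy. With vibrations at their ground level I get a barrier in electronic energy with zero-point energy above the separated molecules at ωB97M-V/def2-TZVP//B3LYP-D3(BJ)/def2-SVP in the gas phase that comes to 8.6 kcal/mol. The thermal step comes next and shows a barrier in enthalpy above the separated molecules at ωB97M-V/def2-TZVP//B3LYP-D3(BJ)/def2-SVP in the gas phase that comes to 7.9 kcal/mol. What does the free energy do? The computed value is a barrier in free energy (harmonic, 1 atm) above the separated molecules at ωB97M-V/def2-TZVP//B3LYP-D3(BJ)/def2-SVP in the gas phase that comes to 21.4 kcal/mol. How are the softest vibrations handled? With the other treatment the same saddle point has a barrier in free energy (low modes after Grimme, 1 atm) above the separated molecules at ωB97M-V/def2-TZVP//B3LYP-D3(BJ)/def2-SVP in the gas phase that comes to 22.2 kcal/mol.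

One convention is still open. The standard state of a free energy for dissolved species fixes the concentration at which every species is counted, one mole per litre by custom, where a gas is counted at a fixed pressure. Moving to that convention leaves a barrier in free energy (low modes after Grimme, 1 M) above the separated molecules at ωB97M-V/def2-TZVP//B3LYP-D3(BJ)/def2-SVP in the gas phase that comes to 20.3 kcal/mol.

Now the starting point. The two partners form a complex on the way in. What is the climb from there? From that zero I find a barrier in electronic energy above the complex of the two partners at ωB97M-V/def2-TZVP//B3LYP-D3(BJ)/def2-SVP in the gas phase that comes to 13.3 kcal/mol. In free energy the same zero yields a barrier in free energy (low modes after Grimme, 1 M) above the complex of the two partners at ωB97M-V/def2-TZVP//B3LYP-D3(BJ)/def2-SVP in the gas phase that comes to 15.2 kcal/mol. How far apart do the two zeros lie at the level of the geometry? There, counted from the complex of the two partners the barrier in electronic energy at B3LYP-D3(BJ)/def2-SVP in the gas phase is 8.8 kcal/mol higher than counted from the separated molecules. One caution: in a basis of this size each partner borrows the other's basis functions once the two are close, which lowers the complex and the transition state by a few kcal/mol against the separated molecules (basis-set superposition).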